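`CC[C:9]#[N+:5][N-:3]C.OC[C:2]#[CH:8]>>CC[c:9]1[n:5][n:3](C)[c:2](CO)[cH:8]1`

`CC[C:9]#[N+:5][N-:3]C.C1CC1[C:2]#[CH:8]>>CC[c:9]1[n:5][n:3](C)[c:2](C2CC2)[cH:8]1`

Each of the two reactions drawn here, read from left to right, is a 1,3-dipolar cycloaddition of a nitrile imine to an alkyne.

Both the hydroxymethyl member and the cyclopropyl member start from the same nitrile imine, which carries an ethyl group on C9 and a methyl group on N3; in the chain of C9, N5 and N3, C9 is triply bonded to N5, N5 bears the formal positive charge and N3 the formal negative charge. The partner in each member is a terminal alkyne, with a triple bond C8-C2 and a hydrogen on C8. The same two bonds form in both members: C9-C8 joins the carbon end of the nitrile imine to the terminal alkyne carbon, and N3-C2 joins its nitrogen end to the substituted alkyne carbon. No bond breaks. C9-N5 and C8-C2 are drawn triple in the reactants and stand as ring bonds in the product. The one group that is changed sits on C2, an atom that gains a bond: the alkyne of the hydroxymethyl member is propargyl alcohol, with a hydroxymethyl group on C2, and that of the cyclopropyl member has a cyclopropyl group there, attached through one ring carbon. Each product is a pyrazole, a five-membered ring of C9, N5, N3, C2 and C8, in which N3 keeps its methyl group and C2 its hydroxymethyl or cyclopropyl group.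

The energies at both levels rest on the geometries optimised at B3LYP-D3(BJ)/def2-SVP; the barriers are given in electronic energy, in the gas phase; a barrier means, for both members, the height above the separated molecules; at 1.0 kcal/mol or less a gap counts as too close to call. At M06-2X/def2-TZVP the calculation gives 3.8 kcal/mol for the hydroxymethyl member and 9.1 kcal/mol for the cyclopropyl member: the two lie 5.3 kcal/mol apart, and the hydroxymethyl member has the lower barrier. The hydroxymethyl member's barrier stands at 2.5 kcal/mol and the cyclopropyl member's at 7.6 kcal/mol at ωB97M-V/def2-TZVP: the hydroxymethyl member has the lower barrier, by 5.1 kcal/mol. With the change of level the hydroxymethyl member's barrier moves by -1.3 kcal/mol and the cyclopropyl member's by -1.5 kcal/mol; the gap between the two, counted as the cyclopropyl member's barrier less the hydroxymethyl member's, changes from +5.3 kcal/mol to +5.1 kcal/mol, by 0.2 kcal/mol. With 171 pairs of 185 reactions of this class counted, a single barrier moves by a median of 1.5 kcal/mol, the gap of a pair by a median of 0.2 kcal/mol, signs left aside; eight of ten gaps stay within 0.5 kcal/mol; where the gap is called at M06-2X/def2-TZVP, in 95 pairs, the order holds at ωB97M-V/def2-TZVP in 88, turns in none and is too close to call in 7; this pair is among those counted. If a further pair of this class is in question, the estimate of the gap at ωB97M-V/def2-TZVP is the gap at M06-2X/def2-TZVP, to within 0.5 kcal/mol in eight cases of ten; a barrier by itself moves by 1.5 kcal/mol in the median, at least twice as far as a gap (0.2 kcal/mol); these numbers are on the change of level alone, not on how true either level is. Worked on this pair: a move of 0.2 kcal/mol, within the allowance of 0.5 kcal/mol; the pair's order holds: the hydroxymethyl member has the lower barrier at M06-2X/def2-TZVP and at ωB97M-V/def2-TZVP.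

How often such an estimate holds was counted on some computed cases of the class; for further cases it may hold less often.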